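How high is the barrier of the step `Cc1c2cc(c[c:4](c2[nH]c1-c1ccccc1)[O-:1])[N+]([O-])=O.[CH2:9]([Br:8])C=C>>[O:1]([CH2:9]C=C)[c:4]1cc([N+]([O-])=O)cc2c(C)c(-c3ccccc3)[nH]c12.[Br-:8]`, when I keep meeting several different numbers for it?

Begin with the bonds: O1-C9 forms and C9-Br8 breaks. In the substrate, O1 sits on C4 of the ring and bears the formal negative charge, and in the allyl bromide, C9 carries Br8. In the product, O1 is bonded to both C4 and C9, and the negative charge stands on the bromide ion. In kind, the step is a halide displacement at carbon by an aryloxide.

Between those two pictures lies one saddle point, and all your numbers describe it. So there are two things to ask. What happens to the barrier when the kind of energy changes? And what does it do when the zero of the count changes?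

Let us fix a home for the numbers first: gas-phase electronic energy is meant, counted from the isolated molecules, unless said otherwise. Energies and geometries were obtained with the neural network potential OrbMol v2. On that convention, the step has a barrier that comes to 2.7 kcal/mol in electronic energy above the separate molecules. A single starting conformer underlies the barrier.

Now turn to the kind of energy. The barrier measured from the separated molecules climbs by 13.4 kcal/mol as free energy (298 K and 1 atm, Grimme's treatment of low modes) replaces electronic energy. The treatment of low modes after Grimme places each vibration's entropy between that of a harmonic oscillator and that of a free rotor, nearer the rotor the softer the vibration, while zero-point energy and enthalpy stay harmonic. Written as a free energy, the step has a barrier that comes to 16.1 kcal/mol in free energy above the isolated molecules.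

Next comes the zero. Two partners offer two of them: the molecules apart, and the pair once it has come together. Taking the second zero, the same saddle point has a barrier that comes to 13.9 kcal/mol in electronic energy above the complex of the two partners. How far apart do the two zeros lie? The electronic barrier is 11.2 kcal/mol higher from the complex of both partners than from the isolated molecules. Finally, the free-energy count from that second zero gives a barrier that comes to 14.7 kcal/mol in free energy above the partners' complex. The potential was trained to match ωB97M-V/def2-TZVPD.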